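`C=[C:5]([NH2:4])[N:1](C)[C:8]#N`

The step asks for one new bond, N4-C8, which forms, while N1-C8 breaks and C5-N4 breaks. Read that off the starting material `C=[C:5]([NH2:4])[N:1](C)[C:8]#N`. C5 carries the amino nitrogen N4 and also N1, and N1 in turn holds a methyl group and the cyano carbon C8. So N4 and C8 are both within reach of the N1-C5 link, one on each end of it. If the amino group passes from C5 to C8 while C8 lets go of N1, two fragments come apart: `C=[C:5]=[N:1]C`, in which N1-C5 rises to a double bond, and `N#[C:8][NH2:4]`, which carries the amino group on the cyano carbon.

At the saddle point the reacting atoms N1, C5, N4 and C8 form a ring of four atoms. The whole exchange happens in this single step.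

For somebody who wants to know what this fragmentation costs, two questions are open. How high is the barrier, and where do the two fragments lie in energy against the starting material? And a third one comes with them: how does the barrier read when the same structures are handed to other levels of theory?

A word on conventions comes before any energy: the level is B3LYP-D3(BJ)/def2-SVP in the gas phase and the energies are given in electronic energy, unless something else is named; a barrier is counted from the minimum at the reactant end of the path. The optimised structures yield a 68.7 kcal/mol barrier in electronic energy above the minimum at the reactant end of the path at B3LYP-D3(BJ)/def2-SVP in the gas phase. For the fragments the same treatment returns a reaction energy of 19.9 kcal/mol in electronic energy between the minima at the two ends of the path at B3LYP-D3(BJ)/def2-SVP in the gas phase.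

Now the other levels take their turn on these structures. The nearest relative by name comes up with a 68.4 kcal/mol barrier in electronic energy above the minimum at the reactant end of the path at B3LYP/def2-SVP//B3LYP-D3(BJ)/def2-SVP in the gas phase. As for the correction that sets the two apart, at B3LYP-D3(BJ)/def2-SVP, in electronic energy, the D3(BJ) dispersion term moves the barrier, counted from the minimum at the reactant end of the path, by 0.3 kcal/mol, which counts as about the same.

Next come the two levels with the triple-zeta basis set. The first of them assigns the step a 69.6 kcal/mol barrier in electronic energy above the minimum at the reactant end of the path at M06-2X/def2-TZVP//B3LYP-D3(BJ)/def2-SVP in the gas phase, along with a reaction energy of 20.0 kcal/mol in electronic energy between the minima at the two ends of the path at M06-2X/def2-TZVP//B3LYP-D3(BJ)/def2-SVP in the gas phase. Against the starting level, going from B3LYP-D3(BJ)/def2-SVP to M06-2X/def2-TZVP//B3LYP-D3(BJ)/def2-SVP, in electronic energy in the gas phase, moves the barrier, counted from the minimum at the reactant end of the path, by 0.8 kcal/mol, which counts as about the same.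

The remaining level has a 67.9 kcal/mol barrier in electronic energy above the minimum at the reactant end of the path at ωB97M-V/def2-TZVP//B3LYP-D3(BJ)/def2-SVP in the gas phase, and for the fragments a reaction energy of 19.3 kcal/mol in electronic energy between the minima at the two ends of the path at ωB97M-V/def2-TZVP//B3LYP-D3(BJ)/def2-SVP in the gas phase. Here, going from B3LYP-D3(BJ)/def2-SVP to ωB97M-V/def2-TZVP//B3LYP-D3(BJ)/def2-SVP, in electronic energy in the gas phase, moves the barrier, counted from the minimum at the reactant end of the path, by 0.8 kcal/mol, which counts as about the same.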